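Student: What does the barrier of this step come to in each of the two calculations, and what should I allow for on a next step of its kind?

Tutor: Begin with the groups at the reacting atoms in `C[B:4](C)[CH2:1][C:5](c1ccncc1)=[O:6]>>C[B:4](C)[O:6][C:5](c1ccncc1)=[CH2:1]`. On the left, B4 bears two methyl groups and the methylene carbon C1, which carries two hydrogens and is bonded to the carbonyl carbon C5. C5 holds the double bond to O6 and bears a pyridine ring, joined through the ring carbon opposite the ring nitrogen. B4, C1, C5 and O6 make an open chain, with boron at one end and oxygen at the other. The step drawn here, read from left to right, is a 1,3-shift of boron from carbon to oxygen in an alpha-boryl ketone. The B4-C1 bond breaks and the new B4-O6 bond forms. C1-C5 rises to a double bond, and C5-O6 drops to a single bond. In the product, O6 bears boron and C5, and C1 is a terminal methylene end. The geometries come from B3LYP-D3(BJ)/def2-SVP; the barriers, electronic energies in the gas phase, count from the reactant at its lowest located minimum. This step's barrier reads 10.1 kcal/mol at B3LYP-D3(BJ)/def2-SVP and 9.4 kcal/mol at ωB97M-V/def2-TZVP, a move by -0.7 kcal/mol. Over 65 steps of the class, computed alike, that change has a median of -1.8 kcal/mol; its middle eight tenths run from -2.7 kcal/mol to -0.8 kcal/mol: this step lies over the upper end of that span. Take the barrier at B3LYP-D3(BJ)/def2-SVP of a next step computed alike and add the median of its class; the barrier at ωB97M-V/def2-TZVP should lie within 1.0 kcal/mol of that: the sum lay that near in eight of ten or more of the steps counted. If nothing is added, this step's barrier at B3LYP-D3(BJ)/def2-SVP is 0.7 kcal/mol off the one at ωB97M-V/def2-TZVP; adding the median gives 8.3 kcal/mol and leaves 1.1 kcal/mol: outside the allowance; here the barrier at B3LYP-D3(BJ)/def2-SVP taken as it is lies nearer than the sum. This step is itself among the 65 steps counted.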